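How high is the barrier when the ring systems of this molecule turn against each other? We go to the board and draw it. `O[C@H]1[C@@H](O)[C@H](n2[cH:9][c:6]([c:3]3c2ncnc3[CH3:1])-[c:7]2[n:4]ccc[c:5]2[Cl:8])O[C@@H]1CO` The structures and energies were produced by a neural network potential named OrbMol v2. We read the drawing from the sugar end: a five-membered sugar ring with its hydroxyl groups and a hydroxymethyl arm hangs on a ring nitrogen of a fused system, where a five-membered ring shares an edge with a six-membered ring holding further ring nitrogens. That six-membered ring carries a methyl group on the carbon bonded to C3, and H1 belongs to that methyl group. C6, in the five-membered ring, holds a pyridine ring through C7. No bond forms or breaks along the way, and start and end are drawn alike. We picture the pyridine ring swinging while the fused system stays put on the board, and we follow it from the start through the saddle point to the end. The step is a rotation about the bond linking two aromatic rings, by way of the flat form. We now look at the atoms flanking the moving bond. Around C6-C7, C9 bears a hydrogen, C3 belongs to a fused ring, N4 is bare and C5 bears a chlorine. Going through the plane brings C3 past N4 and C9 past C5. The drawing leaves questions open for us. How far apart do the ring planes stand at the start? What comes nearest on each edge as the rings pass? Does the moving bond or the angle beside it give way along the path? And what does the passage cost?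

We take the shape first. The twist of one ring against the other is about 45° at the start, 0° at the transition state and about 45° at the end. The torsion angle C3-C6-C7-C5 is 180° in the transition state. On the edge where C3 faces N4, the closest contact at the transition state is H1···N4 at 2.51 Å, and where C9 passes C5, the nearest approach is H9···Cl8 at 2.41 Å. The passage with C3 facing C5 was not computed. We check the frame of the molecule next: C6-C7 stays at 1.47 Å throughout, and the angle C9-C6-C7 stays at 126° throughout. The potential was fitted to ωB97M-V with def2-TZVPD. Now we turn to the energies. The zero is the starting form, in gas-phase electronic energy. For this passage we read a 4.8 kcal/mol barrier. A single starting conformer stands behind the barrier. The end minus the start comes to 0.0 kcal/mol, and the two count as level.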